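In `Br[C:7]([CH:4]=[CH2:9])=[CH2:8]` a bromine sits on C7, with the methylene end C8 on one side of it and C4 on the other, and C4 carries the second methylene end, C9. In `Cc1ccc(C[CH:1]=[O:3])cc1` the aldehyde carbon C1 carries one hydrogen, the oxygen O3 and a methylene group that leads to a methyl-bearing benzene ring. The product as drawn is `Cc1ccc(C[C@@H:1]2[CH2:8][C:7](Br)=[CH:4][CH2:9][O:3]2)cc1`.

Reading the two sides against each other, two bonds form: C8-C1 and C9-O3. A ring of six atoms closes. C1-O3 drops to a single bond, C8-C7 and C4-C9 drop to single bonds, and C7-C4 rises to a double bond. The bromine stays on C7.

As drawn, from left to right, this step is a hetero-Diels-Alder reaction of a diene with a heterodienophile.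

The forecaster reasoned that the carbonyl group would be a poor partner because its carbon-oxygen pi bond was strong and polarized. It reasoned that the bromine on C7 would reduce the reactivity of the diene mildly. The forecaster thought the alkyl group on C1 would make the reaction harder. The forecaster concluded that the barrier would be pushed up by these features. The forecaster reasoned that trading a carbon-oxygen pi bond and a carbon-carbon pi bond for new sigma bonds would be favorable. It expected less gain than in an all-carbon case because the carbonyl pi bond was strong.

Now to the calculation. Here the level is ωB97M-V/def2-TZVP//B3LYP-D3(BJ)/def2-SVP in the gas phase, energies are told in electronic energy and a barrier is measured from the separated molecules, save where something else is named. On that footing the climb to the saddle point shows a barrier that comes to 23.9 kcal/mol in electronic energy above the separated molecules at ωB97M-V/def2-TZVP//B3LYP-D3(BJ)/def2-SVP in the gas phase. The blind forecast of 29.0 kcal/mol for the barrier in electronic energy above the separated molecules at ωB97M-V/def2-TZVP//B3LYP-D3(BJ)/def2-SVP in the gas phase turned out 5.1 kcal/mol too high.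

Zero-point energy is the vibrational energy that a molecule keeps even at absolute zero. Including it, the same saddle point stands at a barrier that comes to 26.0 kcal/mol in electronic energy with zero-point energy above the separated molecules at ωB97M-V/def2-TZVP//B3LYP-D3(BJ)/def2-SVP in the gas phase. Enthalpy brings a barrier that comes to 25.0 kcal/mol in enthalpy above the separated molecules at ωB97M-V/def2-TZVP//B3LYP-D3(BJ)/def2-SVP in the gas phase. The next kind of energy gives a barrier that comes to 40.1 kcal/mol in free energy (harmonic, 1 atm) above the separated molecules at ωB97M-V/def2-TZVP//B3LYP-D3(BJ)/def2-SVP in the gas phase. A different handling of the low modes gives a barrier that comes to 40.7 kcal/mol in free energy (low modes after Grimme, 1 atm) above the separated molecules at ωB97M-V/def2-TZVP//B3LYP-D3(BJ)/def2-SVP in the gas phase. A change of standard state gives a barrier that comes to 38.2 kcal/mol in free energy (harmonic, 1 M) above the separated molecules at ωB97M-V/def2-TZVP//B3LYP-D3(BJ)/def2-SVP in the gas phase. The same change with the low modes handled the other way gives a barrier that comes to 38.8 kcal/mol in free energy (low modes after Grimme, 1 M) above the separated molecules at ωB97M-V/def2-TZVP//B3LYP-D3(BJ)/def2-SVP in the gas phase.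

The other starting point is the complex that the two molecules form ahead of reaction. From there the calculation has a barrier that comes to 27.8 kcal/mol in electronic energy above the complex of the two partners at ωB97M-V/def2-TZVP//B3LYP-D3(BJ)/def2-SVP in the gas phase. The same saddle point also stands at a barrier that comes to 32.8 kcal/mol in free energy (harmonic, 1 atm) above the complex of the two partners at ωB97M-V/def2-TZVP//B3LYP-D3(BJ)/def2-SVP in the gas phase.

Now the gap between the two starting points themselves. Counted from the complex of the two partners the barrier in electronic energy at B3LYP-D3(BJ)/def2-SVP in the gas phase is 5.8 kcal/mol higher than counted from the separated molecules. The depth of the complex is no sharp number here: in a double-zeta basis close partners borrow each other's basis functions, and that lowers both the complex and the transition state by a few kcal/mol against the separated molecules.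

Last comes where the step leads. The path ends with a -25.3 kcal/mol reaction energy in electronic energy between the minima at the two ends of the path at ωB97M-V/def2-TZVP//B3LYP-D3(BJ)/def2-SVP in the gas phase. The geometry level has a -23.8 kcal/mol reaction energy in electronic energy between the minima at the two ends of the path at B3LYP-D3(BJ)/def2-SVP in the gas phase. The two sides as free molecules show a -29.3 kcal/mol reaction energy in electronic energy between the separate, relaxed molecules of the two sides at ωB97M-V/def2-TZVP//B3LYP-D3(BJ)/def2-SVP in the gas phase. The blind forecast of -17.0 kcal/mol for the reaction energy in electronic energy between the separate, relaxed molecules of the two sides at ωB97M-V/def2-TZVP//B3LYP-D3(BJ)/def2-SVP in the gas phase turned out 12.3 kcal/mol too high.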